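In `C[C:9](C)=[C:8]=O.CC(=O)N(C)[C:2]#[C:3]C(F)(F)F>>CC(=O)N(C)[C:2]1=[C:3](C(F)(F)F)[C:9](C)(C)[C:8]1=O`, C9-C3 and C8-C2 are the bonds to be made, but what gives way to make room for them, and what is each molecule on the two sides?

The step drawn here, read from left to right, is a [2+2] cycloaddition of a ketene with an alkyne to a cyclobutenone.

C9-C3 forms between the outer carbon of the ketene and one alkyne carbon, and C8-C2 forms between the central carbon of the ketene and the other alkyne carbon. Two bonds form, and no atom leaves either molecule. What gives way lies inside the two reacting units: C9-C8 drops to a single bond, and C2-C3 drops from a triple to a double bond.

The ketene on the left is built from four carbons and one oxygen. Its C9 bears two methyl groups, and its C8 carries the oxygen through a double bond. The second molecule is an alkyne with a different group at each end. C2 bears an amide nitrogen, and that nitrogen carries a methyl group and an acetyl group. C3 bears a trifluoromethyl group.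

On the right stands one molecule, built on a four-membered ring of C2, C3, C9 and C8. C8 is the ketone carbon of that ring. The carbon with the amide nitrogen is bonded to this ketone carbon, and the carbon with the trifluoromethyl group is bonded to the carbon with the two methyl groups. C8 goes from two bonded atoms to three, and C9 from three to four. C2 and C3 each go from two to three.

Throughout this class two molecules become one; energies, geometries and harmonic frequencies alike come from B3LYP-D3(BJ)/def2-SVP, gas phase; each reaction energy is the difference between the separate, relaxed molecules of the two sides: what the product side has, less what the reactant side has; free energies are for ideal gases at 298.15 K, each species at 1 atm; the entropy term of a correction is minus that temperature times the change of entropy, so a loss of entropy gives it a plus sign.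

This step's reaction energy is -53.8 kcal/mol in electronic energy and -34.2 kcal/mol in free energy: a correction of +19.6 kcal/mol.

Two molecules end as one, so free motion has turned into vibration: the entropy term alone comes to +17.0 kcal/mol; zero-point energy and thermal enthalpy make up the other +2.6 kcal/mol of the correction.

Over 30,148 computed steps of every class in which two molecules become one (up to 28 non-hydrogen atoms), the corrections have their median at +18.1 kcal/mol; +16.0 kcal/mol to +19.8 kcal/mol holds four in five; without a class to go by, the rule by the count of molecules gives the estimate: the electronic reaction energy plus 18.1 kcal/mol, with a margin of 2.1 kcal/mol. That count is mostly of cycloadditions, though, and a whole class of any kind can lie outside its margin, often at about 15 kcal/mol.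

Within the class, over 108 counted steps, the correction has its median at +16.4 kcal/mol; +15.1 kcal/mol to +18.1 kcal/mol holds four of five; this step lies over that range.

The reaction energy in free energy of a further step of this class is estimated as its electronic reaction energy plus 16.4 kcal/mol, the margin being 1.7 kcal/mol (how far that range reaches from its median: at least four in five of the counted steps stay within that margin); a margin here is on the correction alone, not on the reaction energy's own accuracy.

For this step the count of molecules alone leads to -35.7 kcal/mol, the calculation to -34.2 kcal/mol: a gap of 1.5 kcal/mol, inside the count's margin of 2.1 kcal/mol.

The class's rule on this step: -53.8 kcal/mol plus 16.4 kcal/mol gives -37.4 kcal/mol, which lies 3.2 kcal/mol from the computed -34.2 kcal/mol, outside the class's margin of 1.7 kcal/mol; on this step the rule by the count of molecules is the closer of the two.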